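As drawn, `C1C[C:2](=[CH2:1])[C:7]1=[CH2:3].C/[N:5]=[CH:6]/c1ccoc1>>C[N:5]1[CH2:1][C:2]2=[C:7](CC2)[CH2:3][C@H:6]1c1ccoc1` brings together two small molecules with few groups near the reacting atoms. In the first, C1 and C3 are methylene ends. They stand on C2 and C7, two neighbouring carbons of a four-membered ring whose other two members are plain ring methylene carbons. In the second, N5 carries a methyl group, while C6 carries one hydrogen and a furan ring, attached through a ring carbon that is not bonded to the oxygen.

The step drawn here, read from left to right, is a hetero-Diels-Alder reaction of a diene with a heterodienophile.

Two bonds form: C3-C6 and C1-N5. In the product drawn, C7-C2 rises to a double bond, and C3-C7, C2-C1 and C6-N5 each drop to a single bond. The new six-membered ring runs through N5, C1, C2, C7, C3 and C6. The four-membered ring stays in place, fused at C2 and C7, the methyl group stays on N5, and the furan ring stays on C6.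

The saddle point and the minima on both sides were optimised at B3LYP-D3(BJ)/def2-SVP in the gas phase. At the saddle point the reacting atoms form a ring of six atoms, and its shape is endo. Every other level here is a single point on this set of geometries. How high is the barrier at the level of the geometries, and what do the other levels give for this one saddle point? What energy separates the two sides of the equation at each level? How far does each barrier stand from the value at the level of the geometries?

Unless the sentence names something else, read every energy as electronic energy at B3LYP-D3(BJ)/def2-SVP in the gas phase and every barrier as measured from the separated molecules. The step faces a 19.6 kcal/mol barrier above the separated molecules, in electronic energy at B3LYP-D3(BJ)/def2-SVP in the gas phase. A change of basis set alone gives a 24.4 kcal/mol barrier above the separated molecules, in electronic energy at B3LYP-D3(BJ)/def2-TZVP//B3LYP-D3(BJ)/def2-SVP in the gas phase. With the next functional on that basis set, the step has a 25.3 kcal/mol barrier above the separated molecules, in electronic energy at M06-2X/def2-TZVP//B3LYP-D3(BJ)/def2-SVP in the gas phase. The last single point in the series returns a 26.6 kcal/mol barrier above the separated molecules, in electronic energy at ωB97M-V/def2-TZVP//B3LYP-D3(BJ)/def2-SVP in the gas phase.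

Now the two sides of the equation, taken in the same sequence. The calculation opens with a reaction energy that comes to -25.5 kcal/mol between the separate, relaxed molecules of the two sides, in electronic energy at B3LYP-D3(BJ)/def2-SVP in the gas phase. The change of basis set gives a reaction energy that comes to -18.0 kcal/mol between the separate, relaxed molecules of the two sides, in electronic energy at B3LYP-D3(BJ)/def2-TZVP//B3LYP-D3(BJ)/def2-SVP in the gas phase. Next stands a reaction energy that comes to -27.1 kcal/mol between the separate, relaxed molecules of the two sides, in electronic energy at M06-2X/def2-TZVP//B3LYP-D3(BJ)/def2-SVP in the gas phase. The series closes with a reaction energy that comes to -28.1 kcal/mol between the separate, relaxed molecules of the two sides, in electronic energy at ωB97M-V/def2-TZVP//B3LYP-D3(BJ)/def2-SVP in the gas phase.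

That leaves the distance of each single-point barrier from the barrier at the level of the geometries. For the first of the three single points, with B3LYP-D3(BJ)/def2-SVP as the reference, B3LYP-D3(BJ)/def2-TZVP//B3LYP-D3(BJ)/def2-SVP gives a barrier, counted from the separated molecules, that is 4.8 kcal/mol higher, in electronic energy in the gas phase. For the second, with B3LYP-D3(BJ)/def2-SVP as the reference, M06-2X/def2-TZVP//B3LYP-D3(BJ)/def2-SVP gives a barrier, counted from the separated molecules, that is 5.7 kcal/mol higher, in electronic energy in the gas phase. For the third, with B3LYP-D3(BJ)/def2-SVP as the reference, ωB97M-V/def2-TZVP//B3LYP-D3(BJ)/def2-SVP gives a barrier, counted from the separated molecules, that is 7.0 kcal/mol higher, in electronic energy in the gas phase.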